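Read as drawn, `F[C@H:7]1[CH:9]=[CH:2][O:6]1>>F/[CH:7]=[CH:9]\[CH:2]=[O:6]` carries one substituent beyond hydrogen at its reacting atoms: a fluorine atom on C7. C7 also bears one hydrogen and is the sole saturated carbon of the reactant `F[C@H:7]1[CH:9]=[CH:2][O:6]1`, and the drawing fixes its configuration. It thus holds two heteroatoms, the fluorine atom and O6. Next to it stands C9, which bears one hydrogen and no other group. C2 likewise bears one hydrogen and no other group, and C9 and C2 share the one double bond of the reactant. O6 carries no substituent of its own: it is joined to C2 and to C7, and these links close a four-membered ring of C7, C9, C2 and O6.

The step drawn here, read from left to right, is a four-electron ring opening of a 2H-oxete.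

The product `[O:6]=[CH:2]/[CH:9]=[CH:7]\F` is an open chain that runs O6, C2, C9, C7, with the fluorine atom still on C7. It is an aldehyde: C2 keeps its hydrogen and holds O6 by a double bond. At the other end of the chain, C7 and C9 are joined by a double bond, and the drawing fixes the geometry of that bond. O6-C7 breaks, and the ring opens. O6-C2 rises to a double bond. C9-C7 rises to a double bond. C2-C9 drops to a single bond. All four bonds of the reactant's ring are therefore touched in the same step. No pair of atoms that stands apart in the reactant is bonded in the product, so no new connection between atoms appears. The carbon-fluorine bond and the three carbon-hydrogen bonds stay as drawn. O6 goes from two carbon neighbours to one, and C7 goes from a stereocentre to a member of a double bond. Where the reactant holds one double bond, the product holds two, O6-C2 and C9-C7, linked through the single bond C2-C9.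

Counted from the minimum at the reactant end of the path, the energies are electronic, at B3LYP-D3(BJ)/def2-SVP in the gas phase; how far a bond has come is measured by the share made of its change in Wiberg bond order from end to end of the path. The barrier comes to 29.7 kcal/mol, the reaction energy to -24.0 kcal/mol. At the saddle point O6-C7 measures 2.05 Å (bond order 0.45). The 209 steps of its class, computed alike, have a median of 48% for how far the breaking bond has come at the saddle point, and eight of ten lie between 45% and 57%; here it is 54%: this step lies inside that span. Of these steps the half with a reaction energy of -27.6 kcal/mol or under has its saddle points at a median of 48%, the other half at 50%: in this class the two halves do not part clearly; this step is of the less downhill half. Its class beside two others computed alike, in the order of their median reaction energies; each gives that median and the median of how far the bonds have come at the saddle points: a 1,3-dipolar cycloaddition of a nitrile imine to an alkyne, 149 steps: -107.9 kcal/mol, 15%; this step's class, 209 steps: -27.6 kcal/mol, 48%; a Cope rearrangement, 509 steps: -2.0 kcal/mol, 49%.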